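`C/[CH:8]=[CH:4]/[CH:6]=[CH2:7].C[C:5]#[C:3]C#N>>C[C@@H:8]1[CH:4]=[CH:6][CH2:7][C:5](C)=[C:3]1C#N`

`F/[CH:8]=[CH:4]/[CH:6]=[CH2:7].C[C:5]#[C:3]C#N>>C[C:5]1=[C:3](C#N)[C@@H:8](F)[CH:4]=[CH:6][CH2:7]1`

As drawn, from left to right, either reaction is a Diels-Alder reaction with an alkyne as the dienophile.

The one change between the two drawings is the group on C8: the methyl member carries a methyl group there, the fluoro member a fluorine atom. Each diene is an open chain of four carbons, with C8-C4 and C6-C7 as its double bonds, joined through the single bond C4-C6. The partner in both members is the same alkyne, with its triple bond between C5 and C3; C5 carries a methyl group and C3 a cyano group. Two bonds form, C7-C5 and C8-C3, and no bond breaks as drawn. C6-C4 rises to a double bond. C7-C6 drops to a single bond, and so does C4-C8. C5-C3 goes from a triple to a double bond. The changed group sits directly on a reacting atom: C8 gains a bond to C3 and keeps its group. Each product is a six-membered ring of C8, C4, C6, C7, C5 and C3, with its double bonds at C4-C6 and C5-C3 and a methylene at C7.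

Which barrier is the lower is said only for gaps over 1.0 kcal/mol; either member's barrier starts from the separated molecules; the geometries come from the gas phase for both media; the kind of energy and the level stay the same throughout: electronic energy, at B3LYP-D3(BJ)/def2-SVP.

In the gas phase one finds a barrier of 14.8 kcal/mol for the methyl member and of 17.1 kcal/mol for the fluoro member; the gap is 2.3 kcal/mol, and the lower barrier is the methyl member's.

In a conductor-like polarizable continuum model of toluene the calculation gives 15.0 kcal/mol for the methyl member and 16.7 kcal/mol for the fluoro member; the methyl member's is the lower by 1.7 kcal/mol.

The change from the gas phase to the conductor-like model of toluene moves the methyl member's barrier by +0.2 kcal/mol and the fluoro member's by -0.4 kcal/mol; the gap between the two, counted as the fluoro member's barrier less the methyl member's, changes from +2.3 kcal/mol to +1.7 kcal/mol, by 0.6 kcal/mol.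

Taking the counted pairs of the class together, 210 pairs of 233 reactions, a single barrier moves by a median of 0.3 kcal/mol, the gap of a pair by a median of 0.2 kcal/mol, signs left aside; eight of ten gaps stay within 0.5 kcal/mol; of the 135 pairs whose gap is called in the gas phase, the order in the conductor-like model of toluene is the same in 126, the reverse in none and too close to call in 9; this pair is among those counted.

For a further pair of this class, the gap in the conductor-like model of toluene is usually found within 0.5 kcal/mol of the gap in the gas phase; a barrier by itself moves by 0.3 kcal/mol in the median, more than a gap (0.2 kcal/mol) but less than twice as far; these numbers leave aside how near the continuum model comes to the truth.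

Worked on this pair: a move of 0.6 kcal/mol, beyond the allowance of 0.5 kcal/mol; and the order stands: the lower barrier is the methyl member's in the gas phase and in the conductor-like model of toluene.

How often such an estimate holds was counted on some computed cases of the class; for further cases it may hold less often.

Outside that comparison, on the same geometries, the more reliable ωB97M-V/def2-TZVP gives gas-phase barriers of 22.1 kcal/mol for the methyl member and 23.0 kcal/mol for the fluoro member. By those values the two barriers are too close to rank. In toluene, by the same solvent shifts as above, they become 22.3 kcal/mol for the methyl member and 22.6 kcal/mol for the fluoro member, so there the two barriers are too close to rank.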